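Question: for the addition of `[CH:4]#[N+:6][O-:9]` to `CO[C:5]1=[CH:3]C(=O)CCC1`, how high is the barrier, how long are the two new bonds at the saddle point, and where on the path does that saddle point lie?

The forecaster thought at once of a cycloaddition in which both ends of the three-atom unit add across the ring's carbon-carbon double bond. The drawn structures show what has to happen. C4-C5 forms and O9-C3 forms, and the reacting atoms C4, N6, O9, C3 and C5 make up a ring of five atoms. C5 bears the methoxy group and has no hydrogen; C3 is the neighbour of the carbonyl carbon. In the product, `CO[C@:5]12[CH:4]=[N:6][O:9][C@H:3]1C(=O)CCC2`, C5 carries four non-hydrogen substituents and the new ring shares C3 and C5 with the six-membered ring.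

The forecaster reasoned that the carbonyl group pulls electron density from C5, while the methoxy group was thought to push density toward C3. It reasoned that C4 would pair with C5 and O9 with C3 on electronic grounds, but those grounds were mistaken: polarity favours the opposite pairing, of the nucleophilic O9 with the electron-poor C5. The forecaster argued that the methoxy group on C5 would stand in the way of the approaching C4. It mistakenly thought that the pull and push on the double bond were opposed and would weaken its polarization, when in fact they act together and strengthen it. Both the obstruction and the supposed weakening were expected to make the barrier greater than for a simpler alkene, and the loss of free motion when two molecules join was expected to add to it in free energy. For the geometry the forecaster pictured two bonds forming unequally. The obstructed approach at C5 should keep C4-C5 the longer of the two, and O9 was expected to come closer to C3. The forecaster judged that both distances would lie between bonded and non-bonded values, and it judged that the three-atom unit would be only partly bent. From this it concluded that the saddle point would stand in the middle region of the path.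

Now the calculation, beginning with names: partner A is `[CH:4]#[N+:6][O-:9]`, which bears C4, N6 and O9, and partner B is `CO[C:5]1=[CH:3]C(=O)CCC1`, which bears C3 and C5. The geometry comes next. The optimised saddle point has C4-C5 at 2.04 Å at the transition state. On this carbon-carbon distance, the forecast of 2.25 Å for C4-C5 was 0.21 Å too long. The other contact appears as O9-C3 at 2.34 Å. The forecast of 2.15 Å for O9-C3 was 0.19 Å too short. For scale, the finished ring has C4-C5 at 1.52 Å at the product end of the path and O9-C3 at 1.44 Å.

How far have the bonds come by another yardstick? Here charges are IAO charges and bond orders are Wiberg bond orders in the IAO basis, at B3LYP-D3(BJ)/def2-SVP. In the calculation, the bond order of O9-C3 at the transition state, 0.23, is smaller than that of C4-C5, 0.40. Counted against the product, C4-C5 has covered 42% of the way to its product bond order at the transition state, and O9-C3 has covered 25% of the way to its product bond order. The bonds that give way can be followed too: the saddle point shows C4-N6 with a bond order of 2.06, C5-C3 with a bond order of 1.38 and N6-O9 with a bond order of 1.43. On average the two forming bonds stand at 34% of their change in bond order. Regarding the place of the saddle point on the path, the blind forecast that the transition state would be central does not hold: the transition state is early. As to its course, the path has a single stage, and along the path C4-C5 changes before O9-C3.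

Does charge move between the two molecules? The computed answer is that partner A has taken up 0.04 e of charge at the transition state. At the atoms themselves, the oxygen end goes from -0.34 e on O9 at the reactant end of the path to -0.28 e on O9 at the transition state.

The energies remain, and a convention is needed: what follows is free energy (harmonic, 1 atm) at ωB97M-V/def2-TZVP on geometries from B3LYP-D3(BJ)/def2-SVP in the gas phase wherever nothing else is named, with each barrier counted from the separated molecules. The two sides of the reaction are separated by a reaction energy of -17.4 kcal/mol in free energy (harmonic, 1 atm) between the separate, relaxed molecules of the two sides at ωB97M-V/def2-TZVP//B3LYP-D3(BJ)/def2-SVP in the gas phase. A continuum of solvent has been tried as well: going from the gas phase to a conductor-like polarizable continuum model of acetonitrile at B3LYP-D3(BJ)/def2-SVP, in electronic energy, raises the barrier, counted from the separated molecules, by 1.6 kcal/mol. On the geometry's own method the calculation finds a barrier of 30.7 kcal/mol in free energy (harmonic, 1 atm) above the separated molecules at B3LYP-D3(BJ)/def2-SVP in the gas phase. The climb that answers the question comes out as a barrier of 35.9 kcal/mol in free energy (harmonic, 1 atm) above the separated molecules at ωB97M-V/def2-TZVP//B3LYP-D3(BJ)/def2-SVP in the gas phase. Against that figure, the blind forecast of 30.0 kcal/mol for the barrier in free energy (harmonic, 1 atm) above the separated molecules at ωB97M-V/def2-TZVP//B3LYP-D3(BJ)/def2-SVP in the gas phase was 5.9 kcal/mol too low.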